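The bonds to be broken in `C[Si](C)(C)Oc1ccc(-[c:1]2[n:5][n:6][n:9](C)[n:4]2)o1>>C[Si](C)(C)Oc1ccc([C:1]#[N+:4][N-:9]C)o1.[N:6]#[N:5]` are C1-N5 and N9-N6, and the drawing calls for no bond between atoms that are unconnected in the reactant. One molecule gives two, and no other reagent takes part. The reactant is a neutral tetrazole, a five-membered ring of one carbon and four nitrogens. Going round the ring from C1, the atoms are N5, N6, N9 and N4, and N4 closes back onto C1. N9 carries a methyl group. C1 carries a furan ring, attached through a carbon next to the furan oxygen. The other carbon next to that oxygen bears a trimethylsilyloxy group, an oxygen linked to a silicon atom with three methyl groups. The two cuts divide the tetrazole ring into a two-atom piece, N5 and N6, and a three-atom chain, C1, N4 and N9. The two-atom piece leaves as a molecule of dinitrogen, with a triple bond between N6 and N5. The chain remains attached to the furan ring: C1 now bears a triple bond to N4, N4 carries a formal positive charge, and N9 carries a formal negative charge.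

We have computed 48 reactions of this reaction's class ourselves and counted them into a card (the numbers of one class's reactions, counted together); as drawn, each of them is a loss of dinitrogen from a 2-substituted tetrazole to a nitrile imine; without exception they start from a 2-methyltetrazole whose position 5 bears a furan-2-yl ring with a group at its own position 5. The level is ωB97M-V/def2-TZVP//B3LYP-D3(BJ)/def2-SVP in the gas phase, the energies are electronic, and a barrier counts from the minimum at the reactant end of the path. With 51.4 kcal/mol as their median, eight of ten of the card's barriers fall between 50.6 kcal/mol and 52.1 kcal/mol. As an estimate for a member left out, the median of the others has a mean absolute error of 0.5 kcal/mol; for 100% of the members it lies within two kcal/mol. The card's estimate for this reaction, made without it, comes to 51.4 kcal/mol. This reaction's barrier from the calculation itself is 50.1 kcal/mol. Held against the range that eight in ten of the card's barriers fill, this barrier lies under its lower end. The estimate is 1.3 kcal/mol too high; this miss is larger than the card's mean error, 0.5 kcal/mol. At the saddle point, for C1-N5 the card's middle eight tenths run from 1.80 Å to 1.81 Å, the card's estimate is 1.81 Å, the calculated length 1.80 Å; for N9-N6 the card's middle eight tenths run from 2.07 Å to 2.13 Å, the card's estimate is 2.10 Å, the calculated length 2.06 Å.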